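Which groups sit at the reacting atoms? In `[CH:6]#[N+:3][NH-:7]`, C6 bears one hydrogen and a triple bond to N3, which carries the formal plus charge; N7, joined to N3, bears one hydrogen and the formal minus charge. In `C1CC1[CH:5]=[CH2:4]`, the cyclopropyl group stands on C5 of the double bond, and C4 is a methylene end.

What do the two molecules give? The product is `C1CC1[C@@H:5]1[NH:7][N:3]=[CH:6][CH2:4]1`, with one new ring.

What kind of step is this? As drawn, from left to right, this step is a 1,3-dipolar cycloaddition of a nitrile imine to an alkene.

Which bonds are new on the product side? C6-C4 forms, joining the carbon of the nitrile imine to the methylene end of the alkene. N7-C5 forms, joining the terminal nitrogen to the carbon with the cyclopropyl group. The new ring has five atoms: C5, N7, N3, C6 and C4.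

What becomes of the multiple bonds? C4-C5 drops to a single bond, and C6-N3 drops to a double bond. The formal charges on N3 and N7 are gone, and C5 is drawn with a defined configuration.

The geometries come from B3LYP-D3(BJ)/def2-SVP and stay the same at both levels; electronic energies in the gas phase are used throughout; by reaction energy is meant the difference between the separate, relaxed molecules of the two sides. This step's reaction energy reads -63.2 kcal/mol at B3LYP-D3(BJ)/def2-SVP and -68.6 kcal/mol at ωB97M-V/def2-TZVP; that is a shift of -5.4 kcal/mol. For this class (323 counted steps), the same change of level shifts the reaction energy by -5.1 kcal/mol in the median, by -6.4 kcal/mol to -2.9 kcal/mol in eight of ten; among those counted, this step lies inside that span. Given a further step of the class, the reaction energy at ωB97M-V/def2-TZVP is estimated as the one at B3LYP-D3(BJ)/def2-SVP less 5.1 kcal/mol, usually to within 2.2 kcal/mol (how far that span reaches from its median); the margin tells how well the one level can stand in for the other in this class, not how accurate either is. On this step: -63.2 kcal/mol less 5.1 kcal/mol gives -68.3 kcal/mol, against -68.6 kcal/mol at ωB97M-V/def2-TZVP; the two values lie 0.3 kcal/mol apart, inside the margin.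

How often such an estimate holds was counted on some computed cases of the class; for further cases it may hold less often.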